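`C/[CH:7]=[CH:8]\[CH2:5][O:9]/[CH:2]=[CH:1]/c1cccnc1`

Student: How high is the barrier for this rearrangement, and what does its transition state look like?

Tutor: Let us begin with someone who had only the drawings. The forecaster saw an allyl vinyl ether and pictured a single pericyclic shift around six atoms. It reasoned that a strong carbonyl group and a new carbon-carbon single bond would repay what is given up, and that the saddle point should therefore sit about midway along the path. The forecaster thought that the pyridyl ring on C1 could spread out whatever radical or charge character builds there, and that this would open up the transition state. From that it expected a stretched bond to oxygen and a new carbon-carbon contact that would still be long. The forecaster judged that the boat arrangement would cost energy against a chair. It also expected a flexible open chain to pay in entropy on folding into a ring, and that both effects would push the gas-phase free energy of activation up.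

Now to the molecule itself. The reactant is `C/[CH:7]=[CH:8]\[CH2:5][O:9]/[CH:2]=[CH:1]/c1cccnc1` and the product is `C[C@H:7]([CH:8]=[CH2:5])[C@H:1](c1cccnc1)[CH:2]=[O:9]`. Read round the labels: C7, C8, C5, O9, C2, C1. C1-C7 forms and O9-C5 breaks. C2-O9 rises to a double bond and so becomes the aldehyde, while C5-C8 rises to a double bond and becomes the vinyl end. C1-C2 drops to a single bond, and C8-C7 drops to a single bond as well. C1 bears the pyridyl ring and C7 the methyl group, so the new bond joins two carbons that each become stereocentres. At the saddle point the reacting atoms form a ring of six atoms, in a boat shape.

What do the two key distances come to? Take the carbon-carbon contact. In the product it settles as C1-C7 at 1.56 Å at the product end of the path, and the optimised saddle point has C1-C7 at 2.53 Å at the transition state. The forecast of 2.32 Å for C1-C7 came out 0.21 Å too short. The ether bond starts as O9-C5 at 1.43 Å at the reactant end of the path, and the calculation finds O9-C5 at 2.06 Å at the transition state. On this second distance, the forecast of 1.96 Å for O9-C5 came out 0.10 Å too short, which counts as a hit.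

How far has each bond come? A note on terms: charges are IAO charges and bond orders are Wiberg bond orders in the IAO basis, at B3LYP-D3(BJ)/def2-SVP. By that count C1-C7 has covered 23% of the way to its product bond order at the transition state, whereas O9-C5 has covered 65% of the way to its product bond order. The motion across the saddle point is a single imaginary frequency of 341i cm-1, and within it O9-C5 makes up 63% of the stretching of the two forming and breaking bonds in the imaginary mode. Also, on average the two forming and breaking bonds stand at 44% of their change in bond order at the transition state. As to where the saddle point stands on the path, the blind forecast that the transition state would be central holds: this is a central transition state.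

That leaves the energies, and a convention comes with them: energies are given in free energy (harmonic, 1 atm) at ωB97X-D/def2-TZVP//B3LYP-D3(BJ)/def2-SVP in the gas phase, unless something else is named, and a barrier is counted from the reactant at its lowest located minimum. For the whole step the computed result is a reaction energy in free energy (harmonic, 1 atm) between the separate, relaxed molecules of the two sides at ωB97X-D/def2-TZVP//B3LYP-D3(BJ)/def2-SVP in the gas phase that comes to -13.4 kcal/mol. The climb to the boat saddle point comes out as a 35.6 kcal/mol barrier in free energy (harmonic, 1 atm) above the reactant at its lowest located minimum at ωB97X-D/def2-TZVP//B3LYP-D3(BJ)/def2-SVP in the gas phase. The blind forecast of 32.0 kcal/mol for the barrier in free energy (harmonic, 1 atm) above the reactant at its lowest located minimum at ωB97X-D/def2-TZVP//B3LYP-D3(BJ)/def2-SVP in the gas phase came out 3.6 kcal/mol too low.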